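Question: for the addition of `CC(=O)[C:4]#[N+:9][O-:3]` to `C/[CH:8]=[CH:2]/C(F)(F)F`, which bonds change, and how high is the barrier at each of four levels of theory when the structures stay the same?

Two bonds have to be made. C4-C2 forms between the carbon end of the chain C4, N9, O3 and the alkene carbon that bears the trifluoromethyl group. O3-C8 forms between the oxygen end of that chain and the alkene carbon that bears the methyl group. No bond of the drawn structures breaks outright. C4-N9, drawn as a triple bond in the reactant, is a double bond in the product. C2-C8 drops to a single bond. The labelled reaction is `CC(=O)[C:4]#[N+:9][O-:3].C/[CH:8]=[CH:2]/C(F)(F)F>>CC(=O)[C:4]1=[N:9][O:3][C@H:8](C)[C@H:2]1C(F)(F)F`.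

The product `CC(=O)[C:4]1=[N:9][O:3][C@H:8](C)[C@H:2]1C(F)(F)F` holds a ring of five atoms, made of C4, N9, O3, C8 and C2. The acetyl group stays on C4. In the calculation, the reacting atoms at the saddle point form a ring of five atoms as well.

The saddle point and the minima on both sides were optimised at B3LYP-D3(BJ)/def2-SVP in the gas phase. Each of the other levels enters as a single point on those structures. What does the change to each of these levels do to the barrier, and which value results? One convention comes before any value: energies are given in electronic energy at B3LYP-D3(BJ)/def2-SVP in the gas phase, unless something else is named, and a barrier is counted from the separated molecules.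

The shifts are taken in the order of the level names, with the two levels that share a basis set ahead of the remaining one. To begin the series, in electronic energy in the gas phase, the change from B3LYP-D3(BJ)/def2-SVP to B3LYP/6-31G(d)//B3LYP-D3(BJ)/def2-SVP raises the barrier, counted from the separated molecules, by 6.1 kcal/mol. For the second level of that pair, in electronic energy in the gas phase, the change from B3LYP-D3(BJ)/def2-SVP to B3LYP-D3(BJ)/6-31G(d)//B3LYP-D3(BJ)/def2-SVP lowers the barrier, counted from the separated molecules, by 1.4 kcal/mol. For the remaining level, in electronic energy in the gas phase, the change from B3LYP-D3(BJ)/def2-SVP to ωB97X-D/6-311+G(d,p)//B3LYP-D3(BJ)/def2-SVP raises the barrier, counted from the separated molecules, by 5.6 kcal/mol.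

Now the barriers themselves, beginning with the level of the optimisation. There the calculation gives a barrier of 5.4 kcal/mol in electronic energy above the separated molecules at B3LYP-D3(BJ)/def2-SVP in the gas phase. The single points then yield a barrier of 11.5 kcal/mol in electronic energy above the separated molecules at B3LYP/6-31G(d)//B3LYP-D3(BJ)/def2-SVP in the gas phase. Next in the order stands a barrier of 4.0 kcal/mol in electronic energy above the separated molecules at B3LYP-D3(BJ)/6-31G(d)//B3LYP-D3(BJ)/def2-SVP in the gas phase. The remaining single point comes out as a barrier of 11.0 kcal/mol in electronic energy above the separated molecules at ωB97X-D/6-311+G(d,p)//B3LYP-D3(BJ)/def2-SVP in the gas phase.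

The reaction energies answer a separate question: where does the product lie with respect to the two reactants? The optimised structures have a -47.6 kcal/mol reaction energy in electronic energy between the separate, relaxed molecules of the two sides at B3LYP-D3(BJ)/def2-SVP in the gas phase. In the same order of levels, the computed values are a -43.7 kcal/mol reaction energy in electronic energy between the separate, relaxed molecules of the two sides at B3LYP/6-31G(d)//B3LYP-D3(BJ)/def2-SVP in the gas phase, then a -51.1 kcal/mol reaction energy in electronic energy between the separate, relaxed molecules of the two sides at B3LYP-D3(BJ)/6-31G(d)//B3LYP-D3(BJ)/def2-SVP in the gas phase. The list closes with a -50.3 kcal/mol reaction energy in electronic energy between the separate, relaxed molecules of the two sides at ωB97X-D/6-311+G(d,p)//B3LYP-D3(BJ)/def2-SVP in the gas phase.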